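Question: for the ring contraction `Nn1c[n:4][c:9](=[O:8])[cH:2][cH:7]1>>NN1C=[N:4][CH:7]1[CH:2]=[C:9]=[O:8]`, how high is the barrier at each of the levels applied to the saddle point and the minima beside it?

Answer. Start with the structures as drawn. The reactant `Nn1[cH:7][cH:2][c:9](=[O:8])[n:4]c1` is a six-membered ring that holds two nitrogen atoms. One of them carries an amino group and is bonded to C7. The other is N4, which sits between an unlabelled ring carbon and the carbonyl carbon C9. C9 bears the oxygen O8 outside the ring and is bonded to C2, and C2 is joined to C7 by a drawn double bond. Both C2 and C7 carry one hydrogen each.

The product `NN1C=[N:4][CH:7]1[CH:2]=[C:9]=[O:8]` is a four-membered ring with a side chain. N4 has left C9 and is now attached to C7, so the bond C7-N4 forms and the bond C9-N4 breaks. C7-C2 drops to a single bond, and C9-C2 rises to a double bond. The atoms C2, C9 and O8 then stand outside the small ring as a chain of two cumulated double bonds. The amino group and the nitrogen that bears it keep their neighbours throughout.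

At the saddle point, four of the five labelled atoms form a ring, and one bond that changes only in its computed order, C9-O8, lies outside it.

The geometries of the saddle point and of the minima on both sides were optimised at B3LYP-D3(BJ)/def2-SVP; every other level is a single point on those geometries. What is open is this: how high is the barrier at the geometry's own level, what does each further level give for it, and how do the two ends of the path compare in energy?

A word on conventions comes before the energies: unless something else is named, an energy here is an electronic energy at B3LYP-D3(BJ)/def2-SVP in the gas phase, and a barrier is counted from the minimum at the reactant end of the path.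

For the climb from the six-membered ring, the barrier in electronic energy above the minimum at the reactant end of the path in the gas phase, always with the saddle point and the minima on both sides as optimised at B3LYP-D3(BJ)/def2-SVP, comes to 95.5 kcal/mol at B3LYP-D3(BJ)/def2-SVP, 94.9 kcal/mol at B3LYP/def2-SVP, 99.0 kcal/mol at M06-2X/def2-TZVP and 95.8 kcal/mol at ωB97M-V/def2-TZVP.

The reaction energies come next. The geometry's own level yields a reaction energy of 54.3 kcal/mol in electronic energy between the minima at the two ends of the path at B3LYP-D3(BJ)/def2-SVP in the gas phase. Leaving the dispersion term out, one obtains a reaction energy of 53.6 kcal/mol in electronic energy between the minima at the two ends of the path at B3LYP/def2-SVP//B3LYP-D3(BJ)/def2-SVP in the gas phase. The third level in the series returns a reaction energy of 50.0 kcal/mol in electronic energy between the minima at the two ends of the path at M06-2X/def2-TZVP//B3LYP-D3(BJ)/def2-SVP in the gas phase. The fourth has a reaction energy of 48.5 kcal/mol in electronic energy between the minima at the two ends of the path at ωB97M-V/def2-TZVP//B3LYP-D3(BJ)/def2-SVP in the gas phase.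

Now the shifts of the barrier against the geometry's own level, in the same order. Going from B3LYP-D3(BJ)/def2-SVP to B3LYP/def2-SVP//B3LYP-D3(BJ)/def2-SVP, in electronic energy in the gas phase, moves the barrier, counted from the minimum at the reactant end of the path, by 0.6 kcal/mol, which counts as about the same. Going from B3LYP-D3(BJ)/def2-SVP to M06-2X/def2-TZVP//B3LYP-D3(BJ)/def2-SVP, in electronic energy in the gas phase, raises the barrier, counted from the minimum at the reactant end of the path, by 3.4 kcal/mol. Going from B3LYP-D3(BJ)/def2-SVP to ωB97M-V/def2-TZVP//B3LYP-D3(BJ)/def2-SVP, in electronic energy in the gas phase, moves the barrier, counted from the minimum at the reactant end of the path, by 0.3 kcal/mol, which counts as about the same.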